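Exam question: in the step `C/[CH:2]=[C:5](\N)[C@H:8](C)[CH:4]=O>>C[C@H:2]([CH:4]=O)/[C:5](N)=[CH:8]\C`, which bonds change between the labelled atoms, and what does each reacting atom bear at each end of the step? As drawn, the amino group sits on C5, a methyl group on C2 and a further methyl group on C8, and C8 also bears the formyl group, whose carbon is C4. The class of this step gathers steps that start from one molecule, drawn from two public data sets and recomputed at one level, in each of which, as here, a carbon-carbon bond forms, a carbon-carbon bond breaks, a carbon-carbon single bond becomes a double bond and a carbon-carbon double bond becomes a single bond. The sorting looks at the changing bonds and at which of them share an atom, at nothing beyond in the molecule; the members hold up to 10 non-hydrogen atoms. The reactant is an open-chain aldehyde: C2 and C5 are joined by a double bond, C5 and C8 by a single bond, and C8 holds C4 by a single bond. C8 is the stereocentre of the molecule, with a hydrogen, its methyl group, C4 and C5 around it. C2 carries one hydrogen, and its methyl group stands on the same side of the double bond as the amino group on C5. In the step the C8-C4 bond breaks and the C4-C2 bond forms. The C8-C5 single bond rises to a double bond, and the C5-C2 double bond drops to a single bond. At the saddle point C2, C5, C8 and C4 form a ring of four atoms. The product is an isomer in which the formyl group stands on C2, now the stereocentre, beside a hydrogen and a methyl group; C8 bears one hydrogen and a methyl group, which stands opposite the amino group across the new double bond. B3LYP-D3(BJ)/def2-SVP, gas phase, for energies, geometries and harmonic frequencies alike; in this class one molecule passes through the saddle point, and both barriers count from the minimum at the reactant end of the path. At absolute zero the vibrations still hold energy, the zero-point energy; its change up to the saddle point corrects the electronic barrier. -0.9 kcal/mol: that is the correction of this step, whose barrier is 46.2 kcal/mol in electronic energy and 45.3 kcal/mol with zero-point energy. 812 steps counted for the class: a median correction of -2.6 kcal/mol, four in five between -3.5 kcal/mol and -1.4 kcal/mol; this step's correction lies over that range. To estimate a further step of this class, take 2.6 kcal/mol off its electronic barrier and expect to be within 1.2 kcal/mol, as for at least four in five counted steps. 46.2 kcal/mol less 2.6 kcal/mol leaves 43.6 kcal/mol; computed: 45.3 kcal/mol; the gap, 1.7 kcal/mol, lies outside the margin.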